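`CC[C:9](/[CH:1]=[N:7]/c1cccnc1)=[N+:3]=[N-:5]`

The reactant carries an ethyl group on C9, and C9 also holds the diazo unit, with N3 bound to it and N5 at the far end. Formal charges stand on these two nitrogens, plus on N3 and minus on N5. C9 is bonded to C1, a carbon with one hydrogen, and C1 is double-bonded to N7. N7 bears a pyridyl ring. The step as drawn is `CC[C:9](/[CH:1]=[N:7]/c1cccnc1)=[N+:3]=[N-:5]>>CC[c:9]1[cH:1][n:7](-c2cccnc2)[n:5][n:3]1`. As drawn, from left to right, this step is a ring closure of an alpha-diazoimine to a 1,2,3-triazole. N7-N5 is the new bond, and it joins the imine nitrogen to the terminal nitrogen of the diazo unit. The product has a five-membered ring of three nitrogens and two carbons, and it keeps both the ethyl group and the pyridyl ring.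

The forecaster pictured N7 attacking N5 with its lone pair. It reasoned that the pyridyl ring would withdraw some density from N7 and raise the barrier relative to an alkyl imine. The forecaster thought that good orbital overlap in an intramolecular closure should still keep the step easy. The forecaster argued that the open form would be a high-energy tautomer of the ring. It expected the step to run strongly downhill. The product should gain an aromatic ring and should turn the reactive diazo group into two ring nitrogens.

The question is then how high the saddle point stands. For this discussion, unless the sentence names something else, read every energy as electronic energy at ωB97M-V/def2-TZVP on geometries from B3LYP-D3(BJ)/def2-SVP in the gas phase and every barrier as measured from the minimum at the reactant end of the path. The calculation gives a barrier of 9.2 kcal/mol in electronic energy above the minimum at the reactant end of the path at ωB97M-V/def2-TZVP//B3LYP-D3(BJ)/def2-SVP in the gas phase. On this quantity, the blind forecast of 9.0 kcal/mol for the barrier in electronic energy above the minimum at the reactant end of the path at ωB97M-V/def2-TZVP//B3LYP-D3(BJ)/def2-SVP in the gas phase proved 0.2 kcal/mol too low, which counts as a hit.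

The entries that now come describe one and the same saddle point, quoted in different kinds of energy. Zero-point motion enters with a barrier of 9.0 kcal/mol in electronic energy with zero-point energy above the minimum at the reactant end of the path at ωB97M-V/def2-TZVP//B3LYP-D3(BJ)/def2-SVP in the gas phase. Thermal terms then give a barrier of 8.4 kcal/mol in enthalpy above the minimum at the reactant end of the path at ωB97M-V/def2-TZVP//B3LYP-D3(BJ)/def2-SVP in the gas phase. The next entry is a barrier of 9.9 kcal/mol in free energy (harmonic, 1 atm) above the minimum at the reactant end of the path at ωB97M-V/def2-TZVP//B3LYP-D3(BJ)/def2-SVP in the gas phase. Grimme's treatment of the low modes gives a barrier of 9.6 kcal/mol in free energy (low modes after Grimme, 1 atm) above the minimum at the reactant end of the path at ωB97M-V/def2-TZVP//B3LYP-D3(BJ)/def2-SVP in the gas phase. The standard state of a dissolved species' free energy is the reference concentration at which that species is counted. On that footing the harmonic treatment gives a barrier of 9.9 kcal/mol in free energy (harmonic, 1 M) above the minimum at the reactant end of the path at ωB97M-V/def2-TZVP//B3LYP-D3(BJ)/def2-SVP in the gas phase. The Grimme treatment gives a barrier of 9.6 kcal/mol in free energy (low modes after Grimme, 1 M) above the minimum at the reactant end of the path at ωB97M-V/def2-TZVP//B3LYP-D3(BJ)/def2-SVP in the gas phase.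

The path leads on to the triazole. The two minima show a -19.6 kcal/mol reaction energy in electronic energy between the minima at the two ends of the path at B3LYP-D3(BJ)/def2-SVP in the gas phase. They also show a -24.6 kcal/mol reaction energy in electronic energy between the minima at the two ends of the path at ωB97M-V/def2-TZVP//B3LYP-D3(BJ)/def2-SVP in the gas phase. The blind forecast of -32.0 kcal/mol for the reaction energy in electronic energy between the minima at the two ends of the path at ωB97M-V/def2-TZVP//B3LYP-D3(BJ)/def2-SVP in the gas phase proved 7.4 kcal/mol too low.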